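`Fc1cccc([N:6]=[N+:5]=[N-:8])c1.CO/[CH:2]=[CH:4]/C=O`

The bonds of this step change in a ring of five reacting atoms at the saddle point, N6, N5, N8, C2 and C4, and the reaction as drawn is `Fc1cccc([N:6]=[N+:5]=[N-:8])c1.CO/[CH:2]=[CH:4]/C=O>>CO[C@@H:2]1[N:8]=[N:5][N:6](c2cccc(F)c2)[C@H:4]1C=O`.

The step drawn here, read from left to right, is a 1,3-dipolar cycloaddition of an azide to an alkene.

Which atoms meet? N6 carries the fluorophenyl ring, and N8 is the terminal nitrogen of the azide. On the alkene, C2 bears the methoxy group and C4 bears the formyl group. N6-C4 forms and N8-C2 forms, and these two new bonds close the ring of the product. C4-C2 drops to a single bond, and N6-N5 drops to a single bond. At the saddle point the carbonyl group on C4 is s-trans.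

How high is the barrier to this ring closure, and what is the energy of the reaction? The saddle point and the minima on both sides were optimised at B3LYP-D3(BJ)/def2-SVP, and every other level below is a single point on those structures. The setting, unless another is named: electronic energy, B3LYP-D3(BJ)/def2-SVP, the gas phase, with a barrier measured from the separated molecules. For the step, the calculation gives a barrier of 18.4 kcal/mol at B3LYP-D3(BJ)/def2-SVP in the gas phase, in electronic energy, above the separated molecules. The ring closure comes with a reaction energy of -17.0 kcal/mol at B3LYP-D3(BJ)/def2-SVP in the gas phase, in electronic energy, between the separate, relaxed molecules of the two sides.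

What does B3LYP/6-31G(d) give? The azide and the alkene meet a barrier of 24.0 kcal/mol at B3LYP/6-31G(d)//B3LYP-D3(BJ)/def2-SVP in the gas phase, in electronic energy, above the separated molecules. The product side stands at a reaction energy of -11.5 kcal/mol at B3LYP/6-31G(d)//B3LYP-D3(BJ)/def2-SVP in the gas phase, in electronic energy, between the separate, relaxed molecules of the two sides. In electronic energy in the gas phase, the change from B3LYP-D3(BJ)/def2-SVP to B3LYP/6-31G(d)//B3LYP-D3(BJ)/def2-SVP raises the barrier, counted from the separated molecules, by 5.6 kcal/mol.

And at B3LYP-D3(BJ)/6-31G(d)? The ring closure there has a barrier of 16.9 kcal/mol at B3LYP-D3(BJ)/6-31G(d)//B3LYP-D3(BJ)/def2-SVP in the gas phase, in electronic energy, above the separated molecules. Its product side stands at a reaction energy of -18.5 kcal/mol at B3LYP-D3(BJ)/6-31G(d)//B3LYP-D3(BJ)/def2-SVP in the gas phase, in electronic energy, between the separate, relaxed molecules of the two sides. In electronic energy in the gas phase, the change from B3LYP-D3(BJ)/def2-SVP to B3LYP-D3(BJ)/6-31G(d)//B3LYP-D3(BJ)/def2-SVP lowers the barrier, counted from the separated molecules, by 1.5 kcal/mol.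

The next functional brings its own question: what does PBE0-D3(BJ)/def2-SVP give? The step has a barrier of 18.2 kcal/mol at PBE0-D3(BJ)/def2-SVP//B3LYP-D3(BJ)/def2-SVP in the gas phase, in electronic energy, above the separated molecules. The reaction comes with a reaction energy of -24.3 kcal/mol at PBE0-D3(BJ)/def2-SVP//B3LYP-D3(BJ)/def2-SVP in the gas phase, in electronic energy, between the separate, relaxed molecules of the two sides. In electronic energy in the gas phase, the change from B3LYP-D3(BJ)/def2-SVP to PBE0-D3(BJ)/def2-SVP//B3LYP-D3(BJ)/def2-SVP moves the barrier, counted from the separated molecules, by 0.2 kcal/mol: the two values count as about the same.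

Two basis sets remain to be taken in turn, both with M06-2X as the functional. What does M06-2X/6-311+G(d,p) give? The azide and the alkene meet a barrier of 23.8 kcal/mol at M06-2X/6-311+G(d,p)//B3LYP-D3(BJ)/def2-SVP in the gas phase, in electronic energy, above the separated molecules. The product side stands at a reaction energy of -21.6 kcal/mol at M06-2X/6-311+G(d,p)//B3LYP-D3(BJ)/def2-SVP in the gas phase, in electronic energy, between the separate, relaxed molecules of the two sides. In electronic energy in the gas phase, the change from B3LYP-D3(BJ)/def2-SVP to M06-2X/6-311+G(d,p)//B3LYP-D3(BJ)/def2-SVP raises the barrier, counted from the separated molecules, by 5.4 kcal/mol.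

What, finally, does M06-2X/def2-TZVP give? The ring closure has a barrier of 27.7 kcal/mol at M06-2X/def2-TZVP//B3LYP-D3(BJ)/def2-SVP in the gas phase, in electronic energy, above the separated molecules. The reaction comes with a reaction energy of -17.7 kcal/mol at M06-2X/def2-TZVP//B3LYP-D3(BJ)/def2-SVP in the gas phase, in electronic energy, between the separate, relaxed molecules of the two sides. In electronic energy in the gas phase, the change from B3LYP-D3(BJ)/def2-SVP to M06-2X/def2-TZVP//B3LYP-D3(BJ)/def2-SVP raises the barrier, counted from the separated molecules, by 9.3 kcal/mol.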